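Read off the drawing, the reacting atoms belong to an aldehyde group and a tertiary alcohol within one molecule, and the two sides of the step are isomers: `C=C(C[CH:4]=[O:8])[C:2](C)([OH:5])[CH3:3]>>C=C(C[CH:4]([OH:8])[CH3:3])[C:2](C)=[O:5]`.

The class of this step gathers steps that start from one molecule, drawn from two public data sets and recomputed at one level, in each of which, as here, a carbon-carbon bond forms, a hydrogen-oxygen bond forms, a carbon-carbon bond breaks, a hydrogen-oxygen bond breaks, a carbon-oxygen single bond becomes a double bond and a carbon-oxygen double bond becomes a single bond. In the steps of one class the same bonds change and the same ones share an atom; the members have at most 10 non-hydrogen atoms.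

C4 is the aldehyde carbon: it bears the carbonyl oxygen O8, one hydrogen and a methylene group. C2 is the alcohol carbon: it bears the hydroxyl oxygen O5 with its hydrogen H5, the methyl carbon C3, a further methyl group that carries no label, and an alkene carbon. That alkene carbon has a terminal methylene group as its double-bond partner, and it is also the atom to which the methylene group on C4 is attached. Two carbons therefore separate C2 from C4 along the chain. As drawn, C3 has no bond to C4, and H5 has no bond to O8.

In the step, C3-C2 breaks and C4-C3 forms, and the methyl group C3 ends up on the aldehyde carbon. O5-H5 breaks and O8-H5 forms. C2-O5 rises to a double bond, and C4-O8 drops to a single bond. At the saddle point, C2, C3, C4, O5, H5 and O8 form a ring of six atoms. The product is a ketone at C2 and a secondary alcohol at C4.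

Both barriers count from the minimum at the reactant end of the path, at B3LYP-D3(BJ)/def2-SVP, with geometries and harmonic frequencies of that level, as an ideal gas at 298.15 K and 1 atm; in this class one molecule passes through the saddle point. The Gibbs free energy of activation is the electronic barrier plus the changes in zero-point energy and thermal enthalpy, plus the entropy term, which is minus the temperature times the change in entropy. This step has an electronic barrier of 62.1 kcal/mol; in free energy it stands at 59.4 kcal/mol: a correction of -2.7 kcal/mol. Four in five of 162 counted steps of the class show a correction from -4.0 kcal/mol to -1.5 kcal/mol, median -2.6 kcal/mol; this step's correction lies inside that range. Taking 2.6 kcal/mol off the electronic barrier of each of these steps gave the one in free energy to within 1.4 kcal/mol in at least four cases in five: the margin to keep. 62.1 kcal/mol less 2.6 kcal/mol leaves 59.5 kcal/mol; computed: 59.4 kcal/mol; the gap, 0.1 kcal/mol, lies inside the margin. B3LYP-D3(BJ)/def2-SVP puts this step's electronic barrier too low: on the same geometries ωB97M-V/def2-TZVP gives 69.3 kcal/mol.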